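Which bonds have to be made and broken between the labelled atoms in `[N-:4]=[N+:7]=[O:9].COC(OC)[C:8](C)=[CH2:5]>>COC(OC)[C@:8]1(C)[N:4]=[N:7][O:9][CH2:5]1`? As drawn, from left to right, this step is a 1,3-dipolar cycloaddition of nitrous oxide to an alkene.

Two bonds form: O9-C5 and N4-C8. No bond breaks outright. C5-C8 drops to a single bond, and O9-N7 drops to a single bond. The first reactant, `[N-:4]=[N+:7]=[O:9]`, is nitrous oxide, an open chain of three atoms with N7 in the middle and with N4 and O9 at its ends. N4 carries the formal negative charge and N7 the formal positive charge. The second reactant, `[CH2:5]=[C:8](C)C(OC)OC`, is an alkene. C5 is its methylene end, and C8 carries a methyl group and a carbon that bears two methoxy groups. The product, `COC(OC)[C@@:8]1(C)[CH2:5][O:9][N:7]=[N:4]1`, is a five-membered ring containing both nitrogen atoms, O9, C5 and C8, and it has no formal charges. In this ring, C5 stands between O9 and C8, and N4 is the ring neighbour of C8 on the other side. C8 is a stereocentre in the product, drawn with one configuration.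

The barriers told here are electronic energies, all at B3LYP-D3(BJ)/def2-SVP; every structure stays as optimised in the gas phase; a solvent model changes the energy alone; as its zero a barrier has the separated molecules. This step has a barrier of 23.4 kcal/mol in a conductor-like polarizable continuum model of acetonitrile and one of 21.5 kcal/mol in the SMD (solvation model based on density) continuum model of acetonitrile: a change of -1.9 kcal/mol. With 284 steps of this class counted, this change of model moves the barrier by -1.5 kcal/mol in the median; -1.9 kcal/mol to -1.2 kcal/mol covers eight of ten steps; this step is one of the counted; it lies at the lower edge of that span. As for a further step of this class, the estimate of the barrier in the SMD model of acetonitrile is the value in the conductor-like model of acetonitrile less 1.5 kcal/mol, plus or minus 0.4 kcal/mol, the span's greatest distance from the median; the margin speaks of the shift alone and leaves open whether either model is right. With this step's own numbers the rule reads 23.4 kcal/mol less 1.5 kcal/mol, or 21.9 kcal/mol, beside 21.5 kcal/mol computed in the SMD model of acetonitrile; the gap, 0.4 kcal/mol, lies inside the margin; the barrier in the conductor-like model of acetonitrile, left as it is, lies 1.9 kcal/mol from the value computed in the SMD model of acetonitrile.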